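Every bond stays in place across both steps, and each molecule ends drawn as it began. The drawings are `O=C(O)c1[c:3]([N:1]([CH3:4])[C:5](=[O:6])[C:2](=O)O)c2c(cc(Cl)cc2[nH]1)Cl`, case A, and `[N:13]([C:8](=[O:11])[c:10]1ccc(cc1)S(N1C[C@@H](C)C[C@H](C1)C)(=O)=O)([CH3:12])[c:7]1oc(-c2ccc(cc2)C(F)(F)F)n[n:9]1`, case B. Each shows a rotation about the bond from carbon to nitrogen in an N-aryl amide. At the moving part the drawings share a common plan: the nitrogen carries a methyl group, a carbon of an aromatic ring and a carbonyl carbon, and it bears no hydrogen. The origin of both energies and geometries is a neural network potential, OrbMol v2. The surroundings of the axis differ on both of its sides. In case A, C3 belongs to the five-membered ring of an indole whose ring nitrogen bears hydrogen; one ring neighbour of C3 carries a carboxylic acid, and the other is a fusion carbon whose neighbour in the benzene ring carries chlorine. C5 holds a further carboxylic acid, with C2 as its carbon. In case B, C7 belongs to an oxadiazole and stands between the ring oxygen and N9, neither of which bears a substituent. The remaining carbon of that ring carries a phenyl ring with a trifluoromethyl group opposite its point of attachment. C8 holds a benzene ring through C10, and the carbon opposite C10 carries a sulfonyl group leading to the nitrogen of a piperidine ring with methyl groups on its carbons. A rotation of this kind is read through the axis length, the torsions and the shape at nitrogen at each stage. Case A is taken up first. At the outset C4 of case A stands on the side of O6, and at the finish C3 does. C5-N1 of case A reads 1.43 Å at the top, against 1.36 Å at the outset and 1.36 Å at the finish. The group joined through C5-C2 of case A turns as well, and N1-C3 of case A turns as well on the way. The potential was trained to match ωB97M-V in def2-TZVPD. Case B passes through the same stages. At the outset C12 of case B stands on the side of O11, and at the finish C7 does. The torsion O11-C8-N13-C12 of case B moves from about 5° through 77° at the top to about 145°, and the dihedral angle O11-C8-N13-C7 of case B moves from about -155° through -64° at the top to about -15°. At the top both groups on N13 of case B lean toward O11, one on each face of the carbonyl plane. C8-N13 of case B moves from 1.39 Å through 1.46 Å at the top to 1.40 Å. At the outset the angle sum at N13 of case B is 356°, at the top about 345°, at the finish 357°. At the top C8-O11 of case B comes to 1.20 Å; it is 1.21 Å at the outset and 1.21 Å at the finish. The twist about N13-C7 (zero when flat) of case B is about 40° at the outset, about 30° at the top and about 25° at the finish. C10-C8 of case B turns as well on the way, and the group joined through N13-C7 of case B turns as well. Gas-phase electronic energy is meant, measured from the starting form. The ascents comprise a climb of 22.4 kcal/mol to the saddle point for case A and a barrier of 10.2 kcal/mol for case B. A single starting conformer stands behind each barrier. Counted from the start, the final form of case A is 2.5 kcal/mol higher, and the step of case B ends 1.3 kcal/mol above its start. Each molecule has a single computed saddle point here, and others may exist. The energy profile also gives 8.9 kcal/mol for the reverse step of case B. From case B to case A the barrier goes up by 12.2 kcal/mol. Case A carries the indole acid and the chlorine atoms, while case B carries the sulfonyl piperidine and the trifluoromethylphenyl group. The molecules differ in more than the groups beside the axis.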